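How do I read the step `C[C:8](=O)[N:1](C)/[C:5](C)=[N:7]/CC#N>>C[C:8](=O)[N:7](CC#N)/[C:5](C)=[N:1]/C`, and what can I say about its barrier?

Start with what the drawing demands: C8-N7 forms and C8-N1 breaks. As drawn, from left to right, this step is a 1,3-shift of an acyl group between the two nitrogens of an amidine. C8 is the carbonyl carbon of an acetyl group, bonded to its oxygen and to a methyl group, and it passes from N1 to N7. In the reactant, N1 has three carbon neighbours: C8, a methyl carbon and C5. C5 is the amidine carbon; it carries a methyl group and is bonded to both nitrogens. N7 has two neighbours in the reactant, C5 and the methylene carbon of a cyanomethyl group. In the product, N7 has three carbon neighbours, namely C8, C5 and that methylene carbon, and N1 has two, its methyl carbon and C5. The drawn double bond of the amidine changes place as well: N1-C5 rises to a double bond and C5-N7 drops to a single bond. No atom carries a formal charge on either side.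

The barriers told here are electronic energies, all at B3LYP-D3(BJ)/def2-SVP; barriers are heights above the reactant at its lowest located minimum; nothing was optimised in a solvent model: the gas-phase geometries are kept, and the energy in such a model is computed on them as they are. This step has a barrier of 29.2 kcal/mol in the gas phase and one of 26.7 kcal/mol in a conductor-like polarizable continuum model of acetonitrile; the shift with the change of medium is -2.5 kcal/mol. Among the steps counted for the class, 86 in all, the shift of the barrier has -2.1 kcal/mol as its median and -3.8 kcal/mol to -0.8 kcal/mol as the span of eight in ten; this step belongs to those counted and lies within that span. For a further step that belongs to this class, the barrier in the gas phase less 2.1 kcal/mol serves as the estimate of the one in the conductor-like model of acetonitrile, in most cases within 1.7 kcal/mol, the farthest that the span runs from its median; that margin is on the change of medium alone; the margin of this class is larger than half of its median shift (1.7 kcal/mol against 2.1 kcal/mol): in eight of ten counted steps the barrier shifts the same way, by -3.8 kcal/mol at one end and -0.8 kcal/mol at the other. Taking this step as the case, 29.2 kcal/mol less 2.1 kcal/mol is 27.1 kcal/mol, and the calculation in the conductor-like model of acetonitrile has 26.7 kcal/mol, so that 0.4 kcal/mol lies between the two, inside the margin; with nothing taken off the gap would be 2.5 kcal/mol.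

How often such an estimate holds was counted on some computed cases of the class; for further cases it may hold less often.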